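Start with the groups at the reacting atoms, in the reaction as drawn: `Brc1ccc([C:4]2=[CH:8][C@H:7]3[CH:1]=[CH:9][C@@H:3]2[CH2:11][CH2:2]3)cc1>>Brc1ccc(-[c:4]2[cH:8][cH:7][cH:1][cH:9][cH:3]2)cc1.[CH2:11]=[CH2:2]`. As drawn, from left to right, this step is a retro-Diels-Alder loss of an alkene from a bicyclooctadiene to an arene. What sits on C4? A para-bromophenyl group, the one substituent on the bicyclic skeleton. Its neighbour C8 bears one hydrogen, and C1 and C9 bear one hydrogen each. You find one hydrogen on each of the bridgeheads C3 and C7 as well, and two on each of the methylene carbons C11 and C2. How is the skeleton built? Three bridges of two carbons each run between C3 and C7: C4 and C8 joined by a double bond, C9 and C1 joined by a double bond, and C11 and C2 joined by a single bond. Any two bridges, with the bridgeheads, make a six-membered ring. Which bonds break? Two: C7-C2 and C3-C11, each joining a bridgehead to a methylene carbon of the saturated bridge. Does any bond form between atoms that were apart? None does. What happens to the saturated bridge? C11-C2 rises to a double bond, and that pair of carbons leaves as ethylene, `C=C`, with two hydrogens on each carbon. And what remains? C7-C8, C7-C1, C4-C3 and C3-C9 gain double-bond character, and C8-C4 and C9-C1, drawn double in the reactant, are ring bonds of the new benzene ring in `Brc1ccc(-[c:4]2[cH:8][cH:7][cH:1][cH:9][cH:3]2)cc1`. C4 bears the para-bromophenyl group there, and each of the other five ring carbons bears one hydrogen. Counted from the reactant at its lowest located minimum: electronic energies, gas phase, geometries from B3LYP-D3(BJ)/def2-SVP throughout. From B3LYP-D3(BJ)/def2-SVP to ωB97M-V/def2-TZVP this step's barrier goes from 29.4 kcal/mol to 35.5 kcal/mol: by +6.1 kcal/mol. For that change the class's median is +6.8 kcal/mol over 78 steps computed alike; eight of ten lie between +6.0 kcal/mol and +8.0 kcal/mol; this step lies inside that span. A next step of this class computed alike: its barrier at B3LYP-D3(BJ)/def2-SVP plus the class's median, give or take 1.2 kcal/mol, is what to expect at ωB97M-V/def2-TZVP: it held in eight of ten or more of these steps. For this step the sum is 36.2 kcal/mol and the barrier at ωB97M-V/def2-TZVP 35.5 kcal/mol: 0.7 kcal/mol apart, within the allowance.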